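Start with the groups in the reaction as drawn: `C[C:8]1(C)[S:7][CH:9]=[CH:4][CH:1]=[C:3]1Oc1ccccc1>>C[C:8](C)=[C:3](Oc1ccccc1)/[CH:1]=[CH:4]\[CH:9]=[S:7]`. What sits at the reacting atoms? Two methyl groups stand on C8, and on its neighbour C3 stands a phenoxy group, joined through its oxygen.

The step drawn here, read from left to right, is a six-electron ring opening of a 2H-thiopyran, in which the bond from sulfur to the saturated ring carbon breaks, to an open-chain thiocarbonyl compound with a cis middle double bond.

What is the molecule on the left? It is a six-membered ring with two double bonds. Take its atoms in turn, beginning at sulfur: S7 is singly bound to C8 and to C9, C9 is double-bonded to C4, C4 is singly bound to C1, C1 is double-bonded to C3, and C3 is singly bound to C8. C9, C4 and C1 each carry one hydrogen, and C8 carries none.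

And the molecule on the right? It is an open chain with three double bonds. One end is S7, which now has C9 as its one partner, and the other end is C8 with its two methyl groups. C3 carries the phenoxy group and stands between C8 and C1.

Which bond is gone? S7-C8 breaks, and it is the one bond drawn as breaking. No pair of atoms that stands apart on the left is bonded on the right.

What happens to the remaining ring bonds? S7-C9 rises to a double bond. C4-C9 drops to a single bond. C1-C4 rises to a double bond. C3-C1 drops to a single bond. C8-C3 rises to a double bond.

All energies are electronic energies in the gas phase; both levels are run on one set of geometries, from B3LYP-D3(BJ)/def2-SVP; each reaction energy is taken between the reactant and the product, each at its lowest located minimum. The reaction energy of this step is 11.5 kcal/mol at B3LYP/def2-SVP, 13.8 kcal/mol at B3LYP-D3(BJ)/def2-SVP: a shift of +2.3 kcal/mol. Within the class, over 290 counted steps, shifts run from +1.4 kcal/mol to +4.0 kcal/mol in eight cases of ten, with a median of +2.7 kcal/mol; this step is among those counted and lies inside that span. With a further step of this class in hand, the class's rule gives that step's reaction energy at B3LYP-D3(BJ)/def2-SVP as the one at B3LYP/def2-SVP plus 2.7 kcal/mol, with a margin of 1.3 kcal/mol, as far as that span reaches from the median; what the margin covers is the shift's spread among the counted steps, not the error of either level. Applied to this step, the rule turns 11.5 kcal/mol into 14.2 kcal/mol (plus 2.7 kcal/mol); the value computed at B3LYP-D3(BJ)/def2-SVP is 13.8 kcal/mol; the two values lie 0.4 kcal/mol apart, inside the margin.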